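`C1CC1[N+:4](=[CH2:6])[O-:2].C[C:1](C)=[CH:8]C(=O)C(F)(F)F`

The bonds we have to make are C6-C8 and O2-C1, and the reaction on the board is `C1CC1[N+:4](=[CH2:6])[O-:2].C[C:1](C)=[CH:8]C(=O)C(F)(F)F>>C[C:1]1(C)[O:2][N:4](C2CC2)[CH2:6][C@H:8]1C(=O)C(F)(F)F`. As drawn, from left to right, this step is a 1,3-dipolar cycloaddition of a nitrone to an alkene. Let us read the partners one at a time. In `C1CC1[N+:4](=[CH2:6])[O-:2]` the methylene carbon C6 is double-bonded to N4, N4 carries a formal positive charge, and O2 on N4 carries a formal negative charge. A cyclopropyl ring is bonded to N4 as well. In `C[C:1](C)=[CH:8]C(=O)C(F)(F)F` C8 is double-bonded to C1. C1 bears two methyl groups, and C8 bears one hydrogen and the trifluoroacetyl group.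

Now the product as drawn: `C[C:1]1(C)[O:2][N:4](C2CC2)[CH2:6][C@H:8]1C(=O)C(F)(F)F`. O2 is bonded to N4 and to C1, N4 to C6, C6 to C8 and C8 to C1, so a ring of five atoms closes. C6-N4 drops to a single bond, and C8-C1 drops to a single bond. N4 now carries O2, C6 and the cyclopropyl ring, and the drawing shows no formal charge on N4 or on O2. The two methyl groups remain on C1, and the trifluoroacetyl group remains on C8.

The transition state in the calculation is exo, with the trifluoroacetyl carbonyl group s-cis to the C8-C1 double bond, and its reacting atoms form a ring of five. Two things stand open for us at the board: where on the path this transition state lies, and how high it stands. Ahead of any number, we fix the conventions. Unless the sentence names something else, read every energy as electronic energy at B3LYP-D3(BJ)/def2-SVP in the gas phase and every barrier as measured from the complex of the two partners. Likewise, the charges are IAO charges and the bond orders are of Wiberg's kind, in the IAO basis.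

We follow the path from the reactant end and watch C6-C8 and O2-C1. At 51% of the stretch of the path in which the bonds change, the electronic energy at B3LYP-D3(BJ)/def2-SVP in the gas phase is 12.5 kcal/mol above the complex of the two partners, with C6-C8 at 2.33 Å (bond order 0.27), O2-C1 at 1.95 Å (0.41).

Where does the transition state lie? 55% of the stretch of the path in which the bonds change lies before the transition state. And by the bond orders? Early or late is judged here by the bond orders: on average the two forming bonds have come 43% of their way at the transition state (early under 40%, late over 60%), which makes it central; the place on the way, in per cent of the stretch, is a second measure.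

How high does it stand? In the calculation the climb comes out as a 12.6 kcal/mol barrier in electronic energy above the complex of the two partners at B3LYP-D3(BJ)/def2-SVP in the gas phase. Beside it stands a 13.1 kcal/mol barrier in electronic energy above the complex of the two partners at ωB97M-V/def2-TZVP//B3LYP-D3(BJ)/def2-SVP in the gas phase. Along the path the bonds change in one stage.

We go back to C6-C8 and O2-C1 once more. At 100% of the stretch of the path in which the bonds change, the electronic energy at B3LYP-D3(BJ)/def2-SVP in the gas phase is 9.5 kcal/mol below the complex of the two partners, with C6-C8 at 1.61 Å (bond order 0.90), O2-C1 at 1.49 Å (0.88). From the point at 100% of that stretch the energy has 5.6 kcal/mol yet to fall to the minimum at the product end of the path. The step has a reaction energy of -15.1 kcal/mol in electronic energy between the minima at the two ends of the path at B3LYP-D3(BJ)/def2-SVP in the gas phase.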